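In `CCOC(=O)[C:1]1=[C:2](C(=O)OC)[CH2:8][S:3](=O)(=O)[CH2:7]1>>CCOC(=O)[C:1]([C:2](C(=O)OC)=[CH2:8])=[CH2:7].O=[S:3]=O`, an ethyl ester group sits on C1 and a methyl ester group on C2, the two carbons joined by the ring double bond. The step drawn here, read from left to right, is a cheletropic loss of sulfur dioxide from a 3-sulfolene to a diene. The reactant is a five-membered ring in which C1, C2, C8, S3 and C7 stand in that order, with C7 bonded back to C1. S3 is the sulfur of a sulfone: it bears two oxygens through double bonds, and its two remaining bonds go to the methylene carbons C7 and C8. C7 is attached to C1, the carbon with the ethyl ester group, and C8 to C2, the carbon with the methyl ester group. Each methylene carbon carries two hydrogens, whereas C1 and C2 carry none. The two ester groups differ, so C7 and C8 are distinct positions and the two carbon-sulfur bonds are distinct bonds. C8-S3 breaks and C7-S3 breaks in the same step, which opens the ring and releases S3 with its two oxygens as the separate molecule `O=S=O`. Within the carbon chain, C8-C2 rises to a double bond, C1-C7 rises to a double bond, and C2-C1 drops to a single bond. The new molecule `[CH2:8]=[C:2]([C:1](=[CH2:7])C(=O)OCC)C(=O)OC` is an open-chain diene, with C7 and C8 now terminal methylene ends. In this class one molecule passes through the saddle point; its barriers here are measured from the reactant at its lowest located minimum, at B3LYP-D3(BJ)/def2-SVP, gas phase, on that level's own geometries and harmonic frequencies. A barrier with zero-point energy is the electronic barrier plus the change in the energy that vibrations retain at absolute zero. In electronic energy the barrier is 21.2 kcal/mol, with zero-point energy 19.1 kcal/mol: this step's correction comes to -2.1 kcal/mol. In the 488 steps counted for this class the median correction is -2.0 kcal/mol, four in five from -2.2 kcal/mol to -1.7 kcal/mol; this step's correction lies inside that range. To estimate a further step of this class, take 2.0 kcal/mol off its electronic barrier and expect to be within 0.3 kcal/mol, as for at least four in five counted steps. Here: 21.2 kcal/mol less 2.0 kcal/mol leaves 19.2 kcal/mol, against 19.1 kcal/mol computed: 0.1 kcal/mol apart, inside the margin. With the geometries unchanged, a better level, ωB97M-V/def2-TZVP, gives this step an electronic barrier of 35.1 kcal/mol.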